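`CN1c2ccccc2[C:1](=[O:5])C[C@@H]1c1ccccc1.[IrH+:3]<-1<-2<-3<-4<-5([N:7](CC[NH2:4]5)S(=O)(c5ccc(C)cc5)=O)<-[c]5([c]1([c]4(C)[c-]3(C)[c]25C)C)C`

Your organic partner is a quinolinone, a ketone in which C1 carries O5, and it meets an iridium hydride complex: `CN1c2ccccc2[C:1](=[O:5])C[C@@H]1c1ccccc1.[IrH+:3]<-1<-2<-3<-4<-5([N:7](CC[NH2:4]5)S(=O)(c5ccc(C)cc5)=O)<-[c]5([c]1([c]4(C)[c-]3(C)[c]25C)C)C>>CN1c2ccccc2[C@H:1]([OH:5])C[C@@H]1c1ccccc1.[Ir+:3]<-1<-2<-3<-45(<-[c]6([c]1(C)[c]2(C)[c-]3(C)[c]64C)C)[N:7](CC[NH:4]5)S(=O)(c1ccc(cc1)C)=O`. The ring that holds C1 is six-membered and fused to a benzene ring. It also contains a nitrogen bearing a methyl group, and the carbon beside that nitrogen carries a phenyl group. Where is this partner bound? The two molecules form a single complex at the start and at the end. The energies and structures are those of a neural network potential, OrbMol v2.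

Now turn to the other molecule. What sits on the metal? The ligands of Ir3 at the start include pentamethylcyclopentadienyl and a tosylated ethylenediamine. Both nitrogens of the diamine are bonded to Ir3, and with the carbons between them they close a five-membered ring. N7 carries the sulfonyl group, N4 carries H4, and Ir3 carries H3. Does the complex carry a net charge? The charges drawn on the metal and on its ring cancel, and the complex is neutral.

What is going on in this drawing? In kind, the step is a transfer of two hydrogens, one from iridium and one from nitrogen, to a carbonyl group. Which atoms take part? As drawn, C1-H3 and O5-H4 form, and Ir3-H3 and N4-H4 break. At the end of the drawing the partner is an alcohol, and C1 has become a stereocentre alongside the one with the phenyl group.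

The drawing leaves you some questions. How far has each hydrogen gone at the transition state? Ir3-H3 passes from 1.59 Å before the step to 1.85 Å in the transition structure. N4-H4 is 1.02 Å before the step and 1.20 Å in the transition state. At the saddle point the hydride lies nearer to carbon than to the metal but still bridges both, and the proton is on the move. And what about the oxygen end of that proton's path? No length is given for O5-H4 at the transition state, where the method is less sure. What angles do the moving hydrogens make? The angle Ir3-H3-C1 is 153° at the saddle, and the angle N4-H4-O5 measures 166° at the saddle. What becomes of the carbonyl group? At the saddle point O5-C1 reads 1.32 Å; it is 1.22 Å before the step and 1.41 Å after the step. Where do the hydrogens finish? C1-H3 goes from 1.26 Å at the saddle to 1.10 Å after the step. After the step O5-H4 reads 0.97 Å. And how does the metal hold its nitrogens along the way? Ir3-N4 passes from 2.16 Å before the step to 2.10 Å in the transition structure and to 1.95 Å after the step. Before the step Ir3-N7 is 2.12 Å, at the transition state 2.10 Å, after the step 2.05 Å.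

Now for the energies. OrbMol v2 aims to copy ωB97M-V/def2-TZVPD; a small network taught at this level on similar steps corrected its electronic energies. What does the step cost you? Gas-phase electronic energy is meant, measured from the starting minimum. You climb to a saddle point 20.3 kcal/mol above the start. A single conformer and arrangement of the partners was followed, and a lower one may exist. The step ends 7.8 kcal/mol above its start. From that end point you face a barrier that comes to 12.5 kcal/mol for the way back. The electronic energies include no zero-point energy, while a hydrogen moves in this step.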